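How far along its path does the saddle point of this step lie, and does the step go with its class?

Begin with the ring of atoms in which the bonds change, and read it from the reaction as drawn, `CC(=O)[CH:1]=[N+:8]=[N-:3].NC(=O)[CH:5]=[CH2:2]>>CC(=O)[C@H:1]1[N:8]=[N:3][CH2:2][C@H:5]1C(N)=O`: at the saddle point the reacting atoms form a ring of five atoms, running C1, N8, N3, C2, C5 and back to C1. Two molecules supply that ring. `CC(=O)[CH:1]=[N+:8]=[N-:3]` supplies C1, N8 and N3, `[CH2:2]=[CH:5]C(N)=O` supplies C5 and C2, and they end as `CC(=O)[C@H]1N=NC[C@H]1C(N)=O`. The step drawn here, read from left to right, is a 1,3-dipolar cycloaddition of a diazo compound to an alkene.

Take the diazo compound atom by atom. C1 is a carbon with one hydrogen, joined by a double bond to N8. N8 carries a formal positive charge and is joined by a double bond to N3, the end nitrogen, which carries a formal negative charge. On C1 sits an acetyl group, and the carbonyl carbon of that group is bonded straight to the reacting carbon. Now read the alkene the same way. C5 carries one hydrogen and a primary amide group, whose carbonyl carbon is bonded straight to C5, and C2 is the methylene end of the double bond C5-C2.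

Now follow the bonds. C1-C5 forms, a new carbon-carbon bond between the two carbons that carry the carbonyl groups. N3-C2 forms, a new bond from the end nitrogen to the methylene end. C1-N8 drops to a single bond, and C5-C2 drops to a single bond. N8-N3 is drawn as a double bond on both sides of the arrow, and in the product it joins two ring nitrogens that carry no formal charge. Two bonds form, then, and the two molecules become one. Read around the product: C1 keeps its hydrogen and its acetyl group, C5 keeps its hydrogen and its amide group, and these two carbons are neighbours in the ring, both drawn with defined stereochemistry, while C2 is a methylene group bonded to N3 and C5.

Counted from the complex of the two partners, the energies are electronic, at B3LYP-D3(BJ)/def2-SVP in the gas phase; how far a bond has come is measured by the share made of its change in Wiberg bond order from end to end of the path. This step's barrier is 21.2 kcal/mol and its reaction energy -15.0 kcal/mol. At the saddle point C1-C5 measures 2.28 Å (bond order 0.33) and N3-C2 measures 2.07 Å (bond order 0.42). The 657 steps of its class, computed alike, have a median of 34% for how far the two forming bonds have come at the saddle point, and eight of ten lie between 27% and 39%; here it is 39% on the mean: this step lies at the upper edge of that span, within a point of its end. Up to a reaction energy of -23.3 kcal/mol, their median, these steps make up the more downhill half, with saddle points at a median of 32%; the other half at 37%: in this class the bonds have come less far at the saddle points of the more downhill steps; this step is of the less downhill half. Its class beside two others computed alike, in the order of their median reaction energies; each gives that median and the median of how far the bonds have come at the saddle points: a Diels-Alder reaction, 3,848 steps: -34.9 kcal/mol, 35%; this step's class, 657 steps: -23.3 kcal/mol, 34%; a [1,5]-sigmatropic shift of a silyl group around a cyclopentadiene ring, 152 steps: +1.4 kcal/mol, 51%. A next step of this step's class has 7 points to allow for around the class's median: eight of ten or more of its steps keep within that; less far the more downhill that next step is. For steps of this kind the more reliable ωB97M-V/def2-TZVP puts the reaction energy about 8 kcal/mol lower than B3LYP-D3(BJ)/def2-SVP does, which would make it about -23 kcal/mol for this step. At ωB97M-V/def2-TZVP the median reaction energy for this step's class would be about -31 kcal/mol in place of -23.3 kcal/mol.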